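The question is how high the barrier of this step stands, and from which zero and in which kind of energy that height is counted.

In `Br[C:3]([CH:4]=[CH2:2])=[CH2:8].FC(F)(F)c1cccc(C[CH:7]=[O:6])c1>>FC(F)(F)c1cccc(C[C@H:7]2[CH2:8][C:3](Br)=[CH:4][CH2:2][O:6]2)c1`, bromine sits on C3, an inner carbon of the diene, and C4 beside it carries one hydrogen. C2 and C8 are the two methylene ends. The carbonyl carbon C7 carries a methylene group that links it to a benzene ring with a trifluoromethyl group. C8-C7 and C2-O6 form, a ring of six atoms closes, C3-C4 rises to a double bond, and C8-C3, C4-C2 and C7-O6 each drop to a single bond.

As drawn, from left to right, this step is a hetero-Diels-Alder reaction of a diene with a heterodienophile.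

From the structures one would expect the uncatalysed aldehyde to be a reluctant partner. The forecaster reasoned that the bromine on C3 would do nothing to help this pairing. The barrier should therefore stand above that of an all-carbon cycloaddition with an activated partner. The forecaster judged the closure to be clearly exothermic. It expected less energy to be released than in the all-carbon analogue because the carbon-oxygen pi bond given up should be relatively strong.

Energies are given in electronic energy at ωB97M-V/def2-TZVP//B3LYP-D3(BJ)/def2-SVP in the gas phase and a barrier is counted from the separated molecules, unless something else is named.

The calculation places the saddle point at a barrier of 23.2 kcal/mol above the separated molecules, in electronic energy at ωB97M-V/def2-TZVP//B3LYP-D3(BJ)/def2-SVP in the gas phase.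

The blind forecast of 28.0 kcal/mol for the barrier in electronic energy above the separated molecules at ωB97M-V/def2-TZVP//B3LYP-D3(BJ)/def2-SVP in the gas phase was 4.8 kcal/mol too high.

Zero-point energy is the vibrational energy that a molecule keeps even in its lowest state. With that term included, the count stands at a barrier of 25.1 kcal/mol above the separated molecules, in electronic energy with zero-point energy at ωB97M-V/def2-TZVP//B3LYP-D3(BJ)/def2-SVP in the gas phase. Enthalpy brings a barrier of 24.2 kcal/mol above the separated molecules, in enthalpy at ωB97M-V/def2-TZVP//B3LYP-D3(BJ)/def2-SVP in the gas phase. Free energy comes next, with a barrier of 38.7 kcal/mol above the separated molecules, in free energy (harmonic, 1 atm) at ωB97M-V/def2-TZVP//B3LYP-D3(BJ)/def2-SVP in the gas phase. The treatment of the low modes leads to a barrier of 39.9 kcal/mol above the separated molecules, in free energy (low modes after Grimme, 1 atm) at ωB97M-V/def2-TZVP//B3LYP-D3(BJ)/def2-SVP in the gas phase. The standard state is the remaining choice. The harmonic count then stands at a barrier of 36.8 kcal/mol above the separated molecules, in free energy (harmonic, 1 M) at ωB97M-V/def2-TZVP//B3LYP-D3(BJ)/def2-SVP in the gas phase. With the low modes treated as well, the same saddle point has a barrier of 38.0 kcal/mol above the separated molecules, in free energy (low modes after Grimme, 1 M) at ωB97M-V/def2-TZVP//B3LYP-D3(BJ)/def2-SVP in the gas phase.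

The count can also begin at the complex that the two partners form. From that zero the calculation finds a barrier of 26.1 kcal/mol above the complex of the two partners, in electronic energy at ωB97M-V/def2-TZVP//B3LYP-D3(BJ)/def2-SVP in the gas phase. Zero-point energy gives a barrier of 27.6 kcal/mol above the complex of the two partners, in electronic energy with zero-point energy at ωB97M-V/def2-TZVP//B3LYP-D3(BJ)/def2-SVP in the gas phase. The free-energy count from the complex comes to a barrier of 30.5 kcal/mol above the complex of the two partners, in free energy (harmonic, 1 atm) at ωB97M-V/def2-TZVP//B3LYP-D3(BJ)/def2-SVP in the gas phase. The same comparison of the two zeros exists for the geometries.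

Counted from the complex of the two partners the barrier in electronic energy at B3LYP-D3(BJ)/def2-SVP in the gas phase is 4.7 kcal/mol higher than counted from the separated molecules. Keep basis-set superposition in mind: with a double-zeta basis, partners that sit close use each other's basis functions, so the complex and the saddle point both come out a few kcal/mol too low relative to the separated molecules.

The path ends with a reaction energy that comes to -26.0 kcal/mol between the minima at the two ends of the path, in electronic energy at ωB97M-V/def2-TZVP//B3LYP-D3(BJ)/def2-SVP in the gas phase. The same path has a reaction energy that comes to -24.3 kcal/mol between the minima at the two ends of the path, in electronic energy at B3LYP-D3(BJ)/def2-SVP in the gas phase. The two sides show a reaction energy that comes to -30.2 kcal/mol between the separate, relaxed molecules of the two sides, in electronic energy at ωB97M-V/def2-TZVP//B3LYP-D3(BJ)/def2-SVP in the gas phase. Concerning the energy of the whole step, the blind forecast of -18.0 kcal/mol for the reaction energy in electronic energy between the separate, relaxed molecules of the two sides at ωB97M-V/def2-TZVP//B3LYP-D3(BJ)/def2-SVP in the gas phase was 12.2 kcal/mol too high.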